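The forecaster thought at once of the sulfur end of the reaction below. Written out, the step is `COC(=O)[C:5]#[N+:4][S-:8].C=CC(=O)[CH:7]=[CH2:2]>>C=CC(=O)[C@@H:7]1[S:8][N:4]=[C:5](C(=O)OC)[CH2:2]1`. As drawn, from left to right, this step is a 1,3-dipolar cycloaddition of a nitrile sulfide to an alkene. Partner A is `COC(=O)[C:5]#[N+:4][S-:8]`, which bears N4, C5 and S8, and partner B is `C=CC(=O)[CH:7]=[CH2:2]`, which bears C2 and C7. In partner A, C5 carries the ester group and is triply bonded to N4, and S8 sits on N4. In partner B, C7 is the inner carbon of a vinyl group on the ketone carbon, and C2 is the methylene end of that vinyl group. The second vinyl group on the ketone carbon stays as it is. The bonds C5-C2 and S8-C7 form, C5-N4 drops to a double bond, and C2-C7 drops to a single bond. The product holds a five-membered ring.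

The forecaster reasoned that sulfur would be the soft, polarizable end of the dipole. It argued that the ester on C5 would drain electron density from the dipole carbon. It also argued that the ketone on C7 would make the alkene electron poor, with C2 as its most electrophilic site. The forecaster judged C7 to be the less electrophilic alkene carbon for sulfur to reach. It reasoned that partial charge transfer into the ketone side would favour the carbon-carbon contact. The forecaster expected C5-C2 at the transition state to sit at a typical length for a forming carbon-carbon bond. S8-C7 should stay clearly longer, since carbon-sulfur bonds should be long by nature and this one should trail. The forecaster judged both partners electron poor, so the frontier orbitals should match imperfectly. It concluded that this mismatch would cost something in the barrier. The forecaster expected an early transition state, with both new bonds still long and both pi systems only partly disrupted.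

Now to the calculation. The path has a single stage. Its saddle point has a single imaginary frequency of 274i cm-1. How far apart are the reacting ends at that point? The optimised structure has a C5-C2 distance of 2.25 Å at the transition state, set against a C5-C2 distance of 1.52 Å at the product end of the path. The blind forecast of 2.20 Å for C5-C2 at the transition state is 0.05 Å shorter than the calculated value and counts as a hit. On the sulfur side of the ring, the same structure has an S8-C7 distance of 2.93 Å, set against an S8-C7 distance of 1.88 Å at the product end of the path. The blind forecast of 2.60 Å for S8-C7 at the transition state is 0.33 Å shorter than the calculated value. Of the stretching of the two forming bonds in the imaginary mode, C5-C2 makes up 82%.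

How high is the climb to that structure? The level is ωB97M-V/def2-TZVP//B3LYP-D3(BJ)/def2-SVP in the gas phase and the energies are given in electronic energy, unless something else is named; a barrier is counted from the complex of the two partners. On the geometries optimised at B3LYP-D3(BJ)/def2-SVP, the saddle point's and those of the minima on both sides, the barrier in electronic energy above the complex of the two partners in the gas phase comes to 6.6 kcal/mol at B3LYP-D3(BJ)/def2-SVP, 6.7 kcal/mol at B3LYP-D3(BJ)/6-31G(d), 9.7 kcal/mol at M06-2X/def2-TZVP, 5.2 kcal/mol at PBE0-D3(BJ)/def2-SVP and 9.3 kcal/mol at ωB97M-V/def2-TZVP. The blind forecast of 15.0 kcal/mol for the barrier in electronic energy above the complex of the two partners at ωB97M-V/def2-TZVP//B3LYP-D3(BJ)/def2-SVP in the gas phase lies 5.7 kcal/mol over the calculated value. From one end of the path to the other, the calculation arrives at a reaction energy of -50.0 kcal/mol in electronic energy between the minima at the two ends of the path at ωB97M-V/def2-TZVP//B3LYP-D3(BJ)/def2-SVP in the gas phase.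

What does each molecule pay to get into shape for the saddle point? The electronic distortion energy of partner B at B3LYP-D3(BJ)/def2-SVP in the gas phase, 2.1 kcal/mol, is smaller than that of partner A, 9.2 kcal/mol. Set against that stands an electronic interaction energy of -14.3 kcal/mol between the two distorted partners at the transition state at B3LYP-D3(BJ)/def2-SVP in the gas phase. For the frontier orbitals, the gap from the HOMO of partner B to the LUMO of partner A at B3LYP-D3(BJ)/def2-SVP, 4.6 eV, is larger than the gap from the HOMO of partner A to the LUMO of partner B at B3LYP-D3(BJ)/def2-SVP, 4.2 eV.

By bond order is meant the Wiberg bond order in the IAO basis, by charge the IAO charge, at B3LYP-D3(BJ)/def2-SVP. Some charge has moved by the top of the climb: partner A has given up 0.06 e of charge at the transition state, and partner B has taken up 0.06 e of charge at the transition state. For the two new bonds, the saddle point has a C5-C2 bond order of 0.25 at the transition state and an S8-C7 bond order of 0.15. The two bonds already present stand at a C5-N4 bond order of 2.14 and a C2-C7 bond order of 1.66. C5-C2 has made 25% of its change in bond order, and S8-C7 has made 16% of its change in bond order. On average the two forming bonds stand at 21% of their change in bond order. As to where the saddle point stands on the path, the blind forecast that the transition state would be early holds: the saddle point is early.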